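Where between reactant and product does the transition state of this step lie, and how high does it stand?

The step is drawn as `COC[N:4]=[N+:1]=[N-:2].C[C:6](C1CC1)=[CH2:7]>>COC[N:4]1[N:1]=[N:2][CH2:7][C@:6]1(C)C1CC1`. The step drawn here, read from left to right, is a 1,3-dipolar cycloaddition of an azide to an alkene. Partner A is `COC[N:4]=[N+:1]=[N-:2]`, which bears N1, N2 and N4, and partner B is `[CH2:7]=[C:6](C)C1CC1`, which bears C6 and C7.

What has to change in these structures? N4 carries a methoxymethyl group and is bonded to N1, and N1 is bonded to the terminal N2. C6 carries a methyl group and a cyclopropyl ring, while C7 is a methylene end. Two bonds form: N4-C6 and N2-C7. The drawn product has a ring of five atoms: N4, N1, N2, C7 and C6. In that ring N4-N1 drops to a single bond, and C6-C7 drops to a single bond as well. The methoxymethyl group stays on N4, and the methyl group and the cyclopropyl ring stay on C6, the atom that receives N4.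

How long are the two new bonds at the transition state? The optimised structure has N4-C6 at 2.21 Å and N2-C7 at 2.08 Å at the transition state. For comparison, the path ends with N4-C6 measuring 1.49 Å at the product end of the path and N2-C7 measuring 1.48 Å.

Distances are one measure of the new bonds, and the electrons shared between the atoms are another. Bond orders are Wiberg bond orders in the IAO basis and charges are IAO charges, at B3LYP-D3(BJ)/def2-SVP. The new bonds reach a bond order of 0.28 for N4-C6 at the transition state and a bond order of 0.40 for N2-C7. N4-C6 stands at 30% of its change in bond order, and N2-C7 stands at 40% of its change in bond order. And the two bonds of the partners that end up single? The structure holds a bond order of 1.41 for N4-N1 and a bond order of 1.49 for C6-C7.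

Where does that place the transition state? On average the two forming bonds stand at 35% of their change in bond order, and this is an early transition state. How many stages lie on the way to the ring? The path has a single stage.

Which partner gives electrons to the other? Partner B has given up 0.11 e of charge at the transition state, and partner A has taken up 0.11 e of charge at the transition state. Which pair of frontier orbitals lies closer in energy? The gap from the HOMO of partner A to the LUMO of partner B at B3LYP-D3(BJ)/def2-SVP, 7.7 eV, is larger than the gap from the HOMO of partner B to the LUMO of partner A at B3LYP-D3(BJ)/def2-SVP, 5.8 eV.

How high is the climb? Energies are given in electronic energy at PBE0-D3(BJ)/def2-SVP//B3LYP-D3(BJ)/def2-SVP in the gas phase and a barrier is counted from the complex of the two partners, unless something else is named. The calculation arrives at a barrier of 19.1 kcal/mol above the complex of the two partners, in electronic energy at PBE0-D3(BJ)/def2-SVP//B3LYP-D3(BJ)/def2-SVP in the gas phase.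

What does it cost to bend each partner into shape, counted from the separated molecules, and what does their interaction give back? The 23.0 kcal/mol of electronic energy to distort partner A, the 8.4 kcal/mol of electronic energy to distort partner B and the electronic interaction energy of -17.9 kcal/mol between them add up to the barrier of 13.5 kcal/mol in electronic energy above the separated molecules at B3LYP-D3(BJ)/def2-SVP in the gas phase.

Where does the step end? The full path carries a reaction energy of -27.8 kcal/mol between the minima at the two ends of the path, in electronic energy at PBE0-D3(BJ)/def2-SVP//B3LYP-D3(BJ)/def2-SVP in the gas phase.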